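The forecaster could see the two drawn reactants, the drawn product, and the list of bonds that change; it could see no energy and no geometry from the calculation. The reaction as drawn is `C[Si](C)(C)[N:5]=[N+:8]=[N-:9].C/[CH:6]=[CH:7]/[N+](=O)[O-]>>C[Si](C)(C)[N:5]1[N:8]=[N:9][C@H:6](C)[C@H:7]1[N+](=O)[O-]`. To fix the names, partner A is `C[Si](C)(C)[N:5]=[N+:8]=[N-:9]`, which bears N5, N8 and N9, and partner B is `C/[CH:6]=[CH:7]/[N+](=O)[O-]`, which bears C6 and C7. The product is `C[C@H:6]1[N:9]=[N:8][N:5]([Si](C)(C)C)[C@@H:7]1[N+](=O)[O-]`, a ring of five atoms in which three nitrogens and two carbons are joined. N5 carries the trimethylsilyl group, C7 carries the nitro group and C6 carries a methyl group. N5-C7 forms and N9-C6 forms, and nothing is cut outright.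

From these drawings the forecaster reasoned that the nitro group would polarise the double bond. It thought that C6 would be the carbon an attacking nitrogen goes for. The forecaster pictured N9 as the attacking end of the three-nitrogen chain, and it thought that N5 would pair with C7. On the lengths, the forecaster expected N9-C6 to be the tighter contact at the saddle point, and it expected N5-C7 to be engaged at a much greater distance. The forecaster thought the methyl group on C6 would slow the step somewhat. For the barrier, the forecaster assumed that the enthalpy demand would be moderate, and it reasoned that joining two molecules should add an entropy cost to the free energy. For the look of the saddle point, the forecaster judged that it would be central, since it pictured one bond as advanced and the other as unformed.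

Now to the optimised structure, where the reacting atoms form a ring of five atoms. The contact between the silyl-bearing nitrogen and the nitro-bearing carbon comes out as N5-C7 measuring 2.09 Å at the transition state. On this distance, the forecast of 2.45 Å for N5-C7 is 0.36 Å longer than the calculated value. At the other end of the ring the saddle point has N9-C6 measuring 1.98 Å. The forecast of 2.05 Å for N9-C6 is 0.07 Å longer than the calculated value and counts as a hit. For scale, the finished ring shows N5-C7 measuring 1.44 Å at the product end of the path and N9-C6 measuring 1.48 Å.

How far have the bonds come at that point? A word on terms: by bond order is meant the Wiberg bond order in the IAO basis, by charge the IAO charge, at B3LYP-D3(BJ)/def2-SVP. In the calculation N5-C7 has made 36% of its change in bond order at the transition state, and N9-C6 has made 47% of its change in bond order. Across both, the two forming bonds have made 41% of their change in bond order on average. The old multiple bonds are counted too: the structure has C7-C6 with a bond order of 1.40 and N5-N8 with a bond order of 1.50. As for where the saddle point stands along the path, the blind forecast that the transition state would be central holds: this is a central transition state.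

What does it cost to get there? For everything that comes next, energies are given in free energy (harmonic, 1 M) at ωB97M-V/def2-TZVP//B3LYP-D3(BJ)/def2-SVP in the gas phase, unless something else is named, and a barrier is counted from the separated molecules. Bending and stretching the two molecules into their saddle-point shapes has a price, and the electronic distortion energy of partner A at B3LYP-D3(BJ)/def2-SVP in the gas phase, 27.5 kcal/mol, is larger than that of partner B, 11.8 kcal/mol. Set against that is an electronic interaction energy of -26.8 kcal/mol between the two distorted partners at the transition state at B3LYP-D3(BJ)/def2-SVP in the gas phase. Across the whole step the computed result is a reaction energy in free energy (harmonic, 1 M) between the separate, relaxed molecules of the two sides at ωB97M-V/def2-TZVP//B3LYP-D3(BJ)/def2-SVP in the gas phase that comes to -12.0 kcal/mol. The climb itself is a barrier in free energy (harmonic, 1 M) above the separated molecules at ωB97M-V/def2-TZVP//B3LYP-D3(BJ)/def2-SVP in the gas phase that comes to 33.3 kcal/mol. Regarding that height, the blind forecast of 27.0 kcal/mol for the barrier in free energy (harmonic, 1 M) above the separated molecules at ωB97M-V/def2-TZVP//B3LYP-D3(BJ)/def2-SVP in the gas phase lies 6.3 kcal/mol under the calculated value.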